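The ring of atoms in which the bonds change has five members, three nitrogens from one molecule and two carbons from the other: `Cc1ccc([N:3]=[N+:7]=[N-:4])cc1.C[CH:9]=[CH2:5]>>Cc1ccc([N:3]2[N:7]=[N:4][C@@H:9](C)[CH2:5]2)cc1`. One molecule is an aryl azide: a benzene ring bears a methyl group and, para to it, the nitrogen chain N3, N7, N4, with N3 bonded to the benzene ring, a formal positive charge on N7 and a formal negative charge on N4. The other molecule is propene, whose double bond joins C5, a terminal methylene carbon, to C9, which bears one hydrogen and the methyl group. The two ends of the nitrogen chain meet the two ends of that double bond: the new bond N3-C5 forms between the aryl-bearing nitrogen and the methylene carbon, and the new bond N4-C9 forms between the terminal nitrogen and the methyl-bearing carbon. In the same step, N3-N7 drops to a single bond and C5-C9 drops to a single bond. The product is a neutral five-membered ring in which N3 bears the aryl group, N7 and N4 share a double bond, and C9 is a stereocentre.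

33 reactions that we have computed ourselves make up a card (the numbers of one class's reactions, counted together) of this reaction's class: each is, as drawn, a 1,3-dipolar cycloaddition of an azide to an alkene; they all pair an azide with a monosubstituted alkene; where a reaction has more than one path, the card counts the one that bonds the substituted carbon of the alkene to the terminal nitrogen of the azide. A barrier counts from the separated molecules; all energies are electronic, at ωB97M-V/def2-TZVP//B3LYP-D3(BJ)/def2-SVP in the gas phase. From 16.0 kcal/mol to 23.8 kcal/mol run the middle eight tenths of the card's barriers; the median of all is 18.4 kcal/mol. Estimating each member by the median of all the others gives a mean absolute error of 2.7 kcal/mol, and 45% of the members come out within two kcal/mol. Made without this reaction, the estimate is 18.4 kcal/mol. Computed, this reaction's barrier comes to 20.2 kcal/mol. This reaction's barrier falls inside the span of eight of ten of the card's barriers. At 1.8 kcal/mol too low, the estimate's miss is smaller than the card's mean error of 2.7 kcal/mol. At the saddle point, the card has N3-C5 between 2.03 Å and 2.17 Å in eight of ten reactions and estimates 2.11 Å; calculated: 2.17 Å; the card has N4-C9 between 2.13 Å and 2.25 Å in eight of ten reactions and estimates 2.20 Å; calculated: 2.13 Å. Of the two forming bonds the estimate makes N4-C9 the longer; in the calculation it is N3-C5: the wrong way round.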